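I start at the reactant end of the path, before any bond has started to change. The drawing is all I have to go on: `N[C:3](N[CH2:2][OH:5])=[O:4]>>N[CH:3](N[CH:2]=[O:5])[OH:4]`.

As a synthetic chemist I read the left side as a urea with a hydroxymethyl group on one nitrogen. C3 is the carbonyl carbon, double-bonded to O4, with an amino group on one side and a second nitrogen on the other. That second nitrogen carries C2, and C2 holds H2 and the hydroxyl oxygen O5, which in turn holds H5. On the right the skeleton is unchanged, but the hydrogens have moved. The former H5 sits on O4 and the former H2 sits on C3, so C3 now carries a hydroxyl group, and C2 has become a formyl carbon, double-bonded to O5.

Two bonds form, C3-H2 and O4-H5. Two break, C2-H2 and O5-H5. C2-O5 rises to a double bond and C3-O4 drops to a single bond. C2 and O5 each give up a hydrogen, and C3 and O4 each take one. At the transition state the reacting atoms form a ring of six atoms.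

That leaves three things I want from the calculation. Do the four bonds to hydrogen change together, or one after the other? Where along the path does the transition state lie? And how high is the pass?

Two conventions come with the numbers. Here energies are given in electronic energy at B3LYP-D3(BJ)/def2-SVP in the gas phase, unless something else is named, and a barrier is counted from the minimum at the reactant end of the path. Likewise, charges are IAO charges and bond orders are Wiberg bond orders in the IAO basis.

The first place to look is the two hydrogens and the four bonds that hold them or will hold them. 3% into the stretch of the path in which the bonds change, the electronic energy at B3LYP-D3(BJ)/def2-SVP in the gas phase stands at 17.0 kcal/mol above the minimum at the reactant end of the path; C3-H2 is 2.21 Å long (bond order 0.01), O4-H5 is 1.64 Å long (0.12), C2-H2 is 1.11 Å long (0.92), O5-H5 is 0.99 Å long (0.74).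

Now the order, taking the two bonds at oxygen. O5-H5 reaches half of its change at 25% of the stretch of the path in which the bonds change, and O4-H5 reaches half of its change at 25% of that stretch. Then the two bonds at carbon: C2-H2 reaches half of its change at 56% of that stretch, and C3-H2 reaches half of its change at 62% of that stretch. Set pair against pair, along the path C2-H2 lags behind O5-H5, and along the path C3-H2 lags behind O4-H5. Across the pairs, along the path C3-H2 lags behind O5-H5, and along the path C2-H2 lags behind O4-H5. Does the path break into separate stages? The path has a single stage.

Where on this stretch is the saddle point? The transition state lies at 57% of the stretch of the path in which the bonds change, and judged by how far the bond changes have come, the transition state is late. Which bonds have come further at that saddle point? At the transition state, O5-H5 is further along than C2-H2, and at the transition state, C3-H2 is less advanced than O4-H5.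

How high is that pass? The climb comes out as a 70.2 kcal/mol barrier in electronic energy above the minimum at the reactant end of the path at B3LYP-D3(BJ)/def2-SVP in the gas phase. Counted again on the same geometry, it stands as a 72.8 kcal/mol barrier in electronic energy above the minimum at the reactant end of the path at ωB97M-V/def2-TZVP//B3LYP-D3(BJ)/def2-SVP in the gas phase.

Now go on past the saddle point and look again at the same four bonds, with H2 the atom to watch. 77% into the stretch of the path in which the bonds change, the electronic energy at B3LYP-D3(BJ)/def2-SVP in the gas phase stands at 56.8 kcal/mol above the minimum at the reactant end of the path; C3-H2 is 1.18 Å long (bond order 0.76), O4-H5 is 0.98 Å long (0.78), C2-H2 is 1.74 Å long (0.10), O5-H5 is 1.79 Å long (0.08). At 77% of that stretch the path is not yet at its end: the energy there lies 41.5 kcal/mol above the minimum at the product end of the path. The step as drawn carries a 15.3 kcal/mol reaction energy in electronic energy between the minima at the two ends of the path at B3LYP-D3(BJ)/def2-SVP in the gas phase.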